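`COc1ccc([C:4]2=[CH:1][C:7](=O)[C@H:8]2C)cc1>>COc1ccc(/[C:4]([CH:1]=[C:7]=O)=[CH:8]/C)cc1`

`C[C@@H:8]1[C:7](=O)[CH:1]=[C:4]1c1c(F)c(F)c(F)c(F)c1F>>C/[CH:8]=[C:4](/c1c(F)c(F)c(F)c(F)c1F)[CH:1]=[C:7]=O`

The two reactions drawn here belong to one class: read from left to right, each is an electrocyclic ring opening of a cyclobutenone to a vinylketene.

In both reactions the core is the same. The 4-methoxyphenyl member and the pentafluorophenyl member each start from a four-membered carbon ring made of C1, C4, C7 and C8. C7 carries the ketone oxygen, C1 carries one hydrogen and is double-bonded to C4, and C8 carries a methyl group and one hydrogen. In each reaction C7-C8 breaks, and that opens the ring. In the same step C7-C1 rises to a double bond, C4-C8 rises to a double bond, and C1-C4 drops to a single bond.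

The one change sits on C4. In the 4-methoxyphenyl member, C4 carries a benzene ring with a methoxy group on the carbon opposite the attachment. In the pentafluorophenyl member, it carries a benzene ring with fluorine on each of the five remaining ring carbons. The bond from C4 to this aryl ring stays in place. C4 is no end of the breaking bond, but it stands right next to C8, which is one, and the drawn bonds from C4 to C1 and to C8 both change. The methoxy group and the fluorines sit further off, out on the aryl ring.

Each product is an open chain. C8 keeps its methyl group and is double-bonded to C4, C4 holds the aryl ring and C1, and C1 is double-bonded to C7, which is double-bonded to the oxygen.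

The kind of energy and the level stay the same throughout: electronic energy, at B3LYP-D3(BJ)/def2-SVP; a barrier means, for both members, the height above the reactant at its lowest located minimum; which barrier is the lower is said only for gaps over 1.0 kcal/mol; both media use one set of geometries, optimised in the gas phase.

The 4-methoxyphenyl member comes to a barrier of 28.6 kcal/mol in the gas phase, the pentafluorophenyl member to one of 30.7 kcal/mol; the gap is 2.1 kcal/mol, and the lower barrier is the 4-methoxyphenyl member's.

In a conductor-like polarizable continuum model of toluene the barrier is 29.9 kcal/mol for the 4-methoxyphenyl member and 31.7 kcal/mol for the pentafluorophenyl member; between the two lies a gap of 1.8 kcal/mol, the 4-methoxyphenyl member being the lower.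

The barriers move by +1.3 kcal/mol for the 4-methoxyphenyl member and by +1.0 kcal/mol for the pentafluorophenyl member between the gas phase and the conductor-like model of toluene: the gap (the pentafluorophenyl member's barrier less the 4-methoxyphenyl member's) goes from +2.1 kcal/mol to +1.8 kcal/mol and so moves by 0.3 kcal/mol.

Taking the counted pairs of the class together, 350 pairs of 307 reactions, 0.8 kcal/mol is the median size of a barrier's move and 0.2 kcal/mol that of a gap's; eight of ten gaps move by 0.4 kcal/mol or less; counted over the 237 pairs whose gap is called in the gas phase: the same order in the conductor-like model of toluene in 224, the other order in none, too close to call in 13; this pair is one of those counted.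

Turning to a further pair of the class, the gap in the conductor-like model of toluene is estimated as the gap in the gas phase, plus or minus 0.4 kcal/mol in eight cases of ten; a single barrier is another matter: its median move, 0.8 kcal/mol, is at least twice the gap's, 0.2 kcal/mol; how true the continuum model is lies outside these numbers.

Here the gap moves by 0.3 kcal/mol, which is within the allowance of 0.4 kcal/mol; the 4-methoxyphenyl member has the lower barrier in the gas phase and in the conductor-like model of toluene alike: the order holds.

How often such an estimate holds was counted on some computed cases of the class; for further cases it may hold less often.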